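A: On seeing `CC[C:1]1=[CH:4][CH2:5][C:6](=O)[O:3][C@@H:9]1c1ccccc1>>CC/[C:1]([CH:4]=[CH2:5])=[CH:9]\c1ccccc1.O=[C:6]=[O:3]`, the forecaster thought of one pericyclic event in which the ring would split into a diene and carbon dioxide.

B: The step drawn here, read from left to right, is a retro-hetero-Diels-Alder loss of carbon dioxide from a 3,6-dihydro-2-pyranone to a diene.

B: What does the drawing itself show?

A: A six-membered ring runs from C1 through C4, C5, C6 and O3 to C9 and closes back on C1. C1 carries an ethyl group and C9 a phenyl group. C5 is a methylene, C6 is the carbonyl carbon and O3 is the ring oxygen. The chain of C5, C4, C1 and C9 stays behind as the diene, and C6 leaves with both its oxygens as carbon dioxide.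

B: And the bonds?

A: C5-C6 breaks and C9-O3 breaks. In the drawn products C5-C4 rises to a double bond, C1-C9 rises to a double bond, O3-C6 rises to a double bond and C4-C1 drops to a single bond.

B: What did the forecaster make of the height of the step?

A: It expected the step to be thermally demanding. The forecaster reasoned that two sigma bonds would have to stretch before the cyclic transition state gave back its stabilization. The forecaster judged that the gain in conjugation of the diene would be small. It expected the diene's conjugation with the phenyl ring to lower the barrier somewhat.

B: Which of the two bonds should go further?

A: The forecaster reasoned that C9-O3 should be the more advanced one. The forecaster argued that C9 would take on benzylic, allylic and partly cationic character, and that negative charge would gather on the fragment leaving as carbon dioxide. It expected C5-C6, with its plain methylene carbon and its carbonyl partner, to be the less advanced bond.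

B: And the look of the transition state?

A: The forecaster judged that the electronic reaction energy would be mildly uphill, and that the transition state would sit midway. Both bonds should be stretched there, and the carbon-oxygen bond should be the longer of the two.

B: Then the calculation. How high is the climb?

A: Energies are given in electronic energy at ωB97M-V/def2-TZVP//B3LYP-D3(BJ)/def2-SVP in the gas phase, unless something else is named, and a barrier is counted from the minimum at the reactant end of the path. Across the step the calculation has a reaction energy of 0.9 kcal/mol in electronic energy between the minima at the two ends of the path at ωB97M-V/def2-TZVP//B3LYP-D3(BJ)/def2-SVP in the gas phase. The climb comes out as a 41.6 kcal/mol barrier in electronic energy above the minimum at the reactant end of the path at ωB97M-V/def2-TZVP//B3LYP-D3(BJ)/def2-SVP in the gas phase. The blind forecast of 37.0 kcal/mol for the barrier in electronic energy above the minimum at the reactant end of the path at ωB97M-V/def2-TZVP//B3LYP-D3(BJ)/def2-SVP in the gas phase lies 4.6 kcal/mol under the calculated value.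

B: What connects the two ends?

A: The transition state has a single imaginary frequency of 414i cm-1, and the path runs in one stage.

B: How long are the breaking bonds?

A: The optimised structures have a C5-C6 distance of 1.52 Å at the reactant end of the path and a C5-C6 distance of 1.73 Å at the transition state. The forecast of 2.15 Å for C5-C6 is 0.42 Å longer than the calculated value.

B: And the carbon-oxygen bond?

A: The same two structures have a C9-O3 distance of 1.44 Å at the reactant end of the path and a C9-O3 distance of 2.24 Å at the transition state. The forecast of 2.30 Å for C9-O3 is 0.06 Å longer than the calculated value and counts as a hit.

B: What does the imaginary mode do with them?

A: Of the stretching of the two breaking bonds in the imaginary mode, C5-C6 makes up 62%.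

B: How far have the bond orders come?

A: The bond orders are of Wiberg's kind, in the IAO basis and the charges are IAO charges, at B3LYP-D3(BJ)/def2-SVP. The transition state has C5-C6 with a bond order of 0.65 at the transition state and C9-O3 with a bond order of 0.24.

B: What of C5-C4, C1-C9, O3-C6 and C4-C1?

A: The calculation has C5-C4 with a bond order of 1.26 and C1-C9 with a bond order of 1.37. Beside them stand O3-C6 with a bond order of 1.50 and C4-C1 with a bond order of 1.45.

B: How do the two breaking bonds compare in progress?

A: C5-C6 has covered 32% of the way to its product bond order, while C9-O3 has covered 74% of the way to its product bond order. Along the path C5-C6 lags behind C9-O3, with a synchronicity of 0.61 at the transition state.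

B: Where does that leave the transition state?

A: On average the two breaking bonds stand at 53% of their change in bond order at the transition state. The blind forecast that the transition state would be central holds: the transition state is central.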